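`[H]/N=[C:3](/[N:1]=[N:9]/C)[C:8](C)(C)[CH3:4]`

In the reactant, C3 is the hub: it bears an imine nitrogen carrying one hydrogen, the azo nitrogen N1, and the quaternary carbon C8. C8 belongs to a tert-butyl group, with C4 as one of its three methyl carbons, and H4 is one of the three hydrogens on C4. The azo unit runs from N1 to N9, and N9 carries a methyl group of its own. Set side by side, the two ends of the reaction are `[H]/N=[C:3](/[N:1]=[N:9]/C)[C:8](C)(C)[CH3:4]>>C[C:8](C)=[CH2:4].C[NH:9][N:1]=[C:3]=N`. One fragment on the right is the alkene made of C8, C4 and the two remaining methyl groups; the other keeps C3, N1 and N9 in one chain. The drawing fixes what has to happen. The new bond N9-H4 forms, C4-H4 breaks, and C8-C3 breaks. C8-C4 rises to a double bond, C3-N1 rises to a double bond, and N1-N9 drops to a single bond. C3 keeps its double bond to the imine nitrogen, so in the drawn product it carries two double bonds. The atoms C4, H4, N9, N1, C3 and C8 are the reacting atoms, and at the transition state they form a ring of six atoms.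

Several things stay open. Does the path pass through an intermediate, or does it run over one maximum? Where along the path does the transition state lie? Do the bonds change together or one after the other? And how high is the barrier?

For the energies that follow, barriers are counted from the minimum at the reactant end of the path; unless something else is named they are given in electronic energy, in the gas phase, at B3LYP-D3(BJ)/def2-SVP. For the bonds, bond orders are Wiberg bond orders in the IAO basis and charges are IAO charges. Three bonds carry the motion of the atoms: N9-H4 at the azo end, C4-H4 at the methyl carbon, and C8-C3 between the two fragments. On the climb, at 25% of the stretch of the path in which the bonds change the electronic energy at B3LYP-D3(BJ)/def2-SVP in the gas phase is 26.8 kcal/mol above the minimum at the reactant end of the path, with N9-H4 at 1.71 Å (bond order 0.10), C4-H4 at 1.11 Å (0.85), C8-C3 at 1.77 Å (0.80).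

The next place to look is the top of the profile. Where does it lie? The transition state lies at 58% of the stretch of the path in which the bonds change, and judged by how far the bond changes have come, the transition state is central. How do the three bonds stand at that maximum? At the saddle point, at 58% of the stretch of the path in which the bonds change the electronic energy at B3LYP-D3(BJ)/def2-SVP in the gas phase is 48.3 kcal/mol above the minimum at the reactant end of the path, with N9-H4 at 1.22 Å (bond order 0.52), C4-H4 at 1.40 Å (0.39), C8-C3 at 2.06 Å (0.44). For the height of this point, the calculation gives a barrier of 48.3 kcal/mol in electronic energy above the minimum at the reactant end of the path at B3LYP-D3(BJ)/def2-SVP in the gas phase, and beside it a barrier of 60.3 kcal/mol in electronic energy above the minimum at the reactant end of the path at ωB97M-V/def2-TZVP//B3LYP-D3(BJ)/def2-SVP in the gas phase.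

The question of sequence comes next. For these three bonds, C4-H4 is half changed at 55% of the stretch of the path in which the bonds change; N9-H4 is half changed at 56% of that stretch; C8-C3 is half changed at 56% of that stretch. At the transition state, C4-H4 and N9-H4 are about equally far along. Is there an intermediate anywhere along the way? The path runs in one stage.

The same three bonds are the ones to look at again on the far side of the saddle point. Past the maximum, at 99% of the stretch of the path in which the bonds change the electronic energy at B3LYP-D3(BJ)/def2-SVP in the gas phase is 32.5 kcal/mol above the minimum at the reactant end of the path, with N9-H4 at 1.02 Å (bond order 0.84), C4-H4 at 1.89 Å (0.06), C8-C3 at 2.48 Å (0.08). The point at 99% of that stretch is not the path's end: its energy stands 14.9 kcal/mol above the minimum at the product end of the path. The path as a whole has a reaction energy in electronic energy between the minima at the two ends of the path at B3LYP-D3(BJ)/def2-SVP in the gas phase that comes to 17.6 kcal/mol.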